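`CC(=O)OC[C:5](=[CH2:9])[CH2:2][S@@+:6](C)[CH2-:7]`

C9-C7 has to be made and C2-S6 has to be broken in `CC(=O)OC[C:5](=[CH2:9])[CH2:2][S@@+:6](C)[CH2-:7]>>CC(=O)OC[C:5]([CH2:9][CH2:7][S:6]C)=[CH2:2]`.

The step drawn here, read from left to right, is a [2,3]-sigmatropic rearrangement of an allylic sulfonium or ammonium ylide.

Left side, `[CH2:9]=[C:5](COC(C)=O)[CH2:2][S@+:6]([CH2-:7])C`: the ylide. S6 carries the formal plus charge and holds three carbons: C7, C2 and a methyl group. C7 is a methylene carbon with the formal minus charge, sitting directly on S6, and the molecule is neutral overall. S6 is a stereocentre as drawn. C2 is a methylene joining S6 to C5, and C5 is double-bonded to C9, a terminal methylene. Worth noting for later: C5 also bears a methylene group that carries an acetate ester through its oxygen. Right side, `[CH2:2]=[C:5]([CH2:9][CH2:7][S:6]C)COC(C)=O`: a neutral thioether with no formal charges and no stereocentre at S6. The new C9-C7 bond links the old ylide carbon to the old alkene end, giving a two-carbon chain between C5 and S6. S6 ends up as a sulfur with two carbon neighbours, C7 and the methyl group. C5-C2 rises to a double bond, with C2 as the new terminal methylene, and C9-C5 drops to a single bond.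

By reaction energy is meant the difference between the reactant and the product, each at its lowest located minimum; all energies are electronic energies in the gas phase; the geometries come from B3LYP-D3(BJ)/def2-SVP and stay the same at both levels.

This step's reaction energy is -55.5 kcal/mol at B3LYP-D3(BJ)/def2-SVP and -48.2 kcal/mol at B3LYP-D3(BJ)/def2-TZVP: the reaction energy shifts by +7.3 kcal/mol.

In this class, with 67 steps counted, the median shift is +5.5 kcal/mol and eight of ten fall between +1.5 kcal/mol and +6.6 kcal/mol; this step is among those counted and lies over that span.

With a further step of this class in hand, the estimate of the reaction energy at B3LYP-D3(BJ)/def2-TZVP is the value at B3LYP-D3(BJ)/def2-SVP plus 5.5 kcal/mol, give or take 4.0 kcal/mol (how far that span reaches from its median); the margin tells how well the one level can stand in for the other in this class, not how accurate either is; the margin, 4.0 kcal/mol, is more than half of the median's 5.5 kcal/mol: the rule tells which way the reaction energy shifts rather than by how much.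

On this step: -55.5 kcal/mol plus 5.5 kcal/mol gives -50.0 kcal/mol, where B3LYP-D3(BJ)/def2-TZVP gives -48.2 kcal/mol; the two values lie 1.8 kcal/mol apart, inside the margin; taken over unchanged, the value at B3LYP-D3(BJ)/def2-SVP would lie 7.3 kcal/mol from the one at B3LYP-D3(BJ)/def2-TZVP; a step beyond the span's end nearer the median can still lie inside the margin, which is the span's longer side.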